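`Cl[C:2]1=[CH:4]C[CH:8]=[CH:3]1.C[C:5](c1ncco1)=[S:6]`

Same in both reactions: the ring partner `Cl[C:2]1=[CH:4]C[CH:8]=[CH:3]1`, a five-membered ring with chlorine on C2 and a diene whose two end carbons are C4 and C8, with C2 and C3 in the middle. Also the same: a thione carbon C5, doubly bonded to sulfur S6 and carrying a methyl group.

The oxazol-2-yl reaction as drawn: `Cl[C:2]1=[CH:4]C[CH:8]=[CH:3]1.C[C:5](c1ncco1)=[S:6]>>C[C@@:5]1(c2ncco2)[C@@H:8]2C[C@@H:4]([C:2](Cl)=[CH:3]2)[S:6]1`. The ethyl reaction as drawn: `Cl[C:2]1=[CH:4]C[CH:8]=[CH:3]1.CC[C:5](C)=[S:6]>>CC[C@@:5]1(C)[C@H:8]2C[C@H:4]([C:2](Cl)=[CH:3]2)[S:6]1`.

Reading across the arrow, two bonds form in each, C8-C5 and C4-S6, and a new ring closes. C5-S6 drops to a single bond. C3-C2 rises to a double bond, while C8-C3 and C2-C4 each drop to a single bond.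

What differs is the second group on C5. In one reaction it is oxazol-2-yl, a five-membered ring with oxygen and nitrogen, joined through the carbon between them. In the other it is ethyl, a two-carbon chain. The change sits right on a reacting atom, one that gains a bond to C8, and S6 is the neighbour of that atom.

Open questions: what does the swap do to the barrier? Does the bond at C5 respond, the bond at S6, or both? Where does the step end in each case?

Energies now. Unless something else is named, an energy here is an electronic energy at ωB97M-V/def2-TZVP on geometries from B3LYP-D3(BJ)/def2-SVP in the gas phase and a barrier is counted from the separated molecules. The members are compared by their exo transition states, and the endo ones are left out. From the ethyl member to the oxazol-2-yl member the barrier in electronic energy above the separated molecules at ωB97M-V/def2-TZVP//B3LYP-D3(BJ)/def2-SVP in the gas phase goes down by 2.8 kcal/mol, from 10.1 kcal/mol to 7.3 kcal/mol.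

Next, each transition state, one bond at a time. By bond order is meant the Wiberg bond order in the IAO basis, at B3LYP-D3(BJ)/def2-SVP. The group stands on C5. The bond to ask about next is C8-C5: how far has it come? The share of its change in bond order that C8-C5 has made at the transition state of the ethyl member, 37%, is larger than that at the transition state of the oxazol-2-yl member, 29%.

Now the sulfur end: what about C4-S6? The share of its change in bond order that C4-S6 has made at the transition state of the oxazol-2-yl member, 46%, is larger than that at the transition state of the ethyl member, 35%.

Within each member, which bond has got further? C8-C5 and C4-S6 are about equally far along at the transition state of the ethyl member. At the transition state of the oxazol-2-yl member, C4-S6 is further along than C8-C5.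

How evenly do the two forming bonds change? The synchronicity at the transition state of the oxazol-2-yl member, 0.78, is smaller than that at the transition state of the ethyl member, 0.97.

And the pair as a whole? The mean share of their change in bond order that the two forming bonds have made at the transition state of the ethyl member, 36%, and that at the transition state of the oxazol-2-yl member, 37%, are about the same. Where on the path does the saddle point stand? The transition state is early in both members.

Where does the step end? The reaction energy in electronic energy between the separate, relaxed molecules of the two sides at ωB97M-V/def2-TZVP//B3LYP-D3(BJ)/def2-SVP in the gas phase for the oxazol-2-yl member, -30.0 kcal/mol, is lower than that for the ethyl member, -28.8 kcal/mol.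

Worth keeping in these notes too: the barrier in electronic energy above the separated molecules at B3LYP-D3(BJ)/def2-SVP in the gas phase for the oxazol-2-yl member, 1.7 kcal/mol, is lower than that for the ethyl member, 4.3 kcal/mol.

Does the barrier go along with how far C4-S6 has come at the transition state?

In this pair the lower barrier in electronic energy above the separated molecules at ωB97M-V/def2-TZVP//B3LYP-D3(BJ)/def2-SVP in the gas phase goes with the larger share of its change in bond order that C4-S6 has made at the transition state.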